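Look at the reaction as drawn, and at the groups around its reacting atoms: `C[C:2]1=[C:4](c2ccncc2)[CH2:3][CH:9]=[CH:10][CH2:6]1>>C[c:2]1[c:4](-c2ccncc2)[cH:3][cH:9][cH:10][cH:6]1.[H][H]`. The step drawn here, read from left to right, is a loss of dihydrogen from a cyclohexa-1,4-diene to an arene. Which atoms react? The reactant is a six-membered carbon ring with two methylene carbons, C3 and C6, and these are the reacting atoms. What stands next to them? C3 has C4 on one side, and C4 carries a pyridine ring, joined through the carbon opposite the ring nitrogen; the other neighbour of C3 is C9. C6 has C2 on one side, and C2 carries a methyl group; the other neighbour of C6 is C10. The two double bonds of the ring are C4-C2 and C10-C9, and they lie between the methylene carbons. Which bonds change? H3 leaves C3 as H3-C3 breaks, H6 leaves C6 as C6-H6 breaks, and the new bond H3-H6 forms between those two hydrogens, which depart as a molecule of their own. And what is new in the arene? The six-membered ring is now a benzene ring, and C3 and C6 each bear one hydrogen. The geometries come from B3LYP-D3(BJ)/def2-SVP; the barriers, electronic energies in the gas phase, count from the reactant at its lowest located minimum. From B3LYP/def2-SVP to B3LYP-D3(BJ)/def2-SVP this step's barrier goes from 47.4 kcal/mol to 45.1 kcal/mol: by -2.3 kcal/mol. In its class, 100 steps computed alike, the same change comes to -2.3 kcal/mol in the median and to between -2.5 kcal/mol and -1.9 kcal/mol in eight of ten: this step lies inside that span. Take the barrier at B3LYP/def2-SVP of a next step computed alike and add the median of its class; the barrier at B3LYP-D3(BJ)/def2-SVP should lie within 0.4 kcal/mol of that: it held in eight of ten or more of these steps. Left as it stands, this step's 47.4 kcal/mol at B3LYP/def2-SVP lies 2.3 kcal/mol from its barrier at B3LYP-D3(BJ)/def2-SVP; adding the median gives 45.1 kcal/mol and leaves 0.0 kcal/mol: within the allowance. This step belongs to the 100 steps counted.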